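In `C/[N:4]=[C:8](\N)[CH:3](O)[C:7]#N>>C[N:4]([C:7]#N)/[C:8](N)=[CH:3]/O`, N4-C7 has to form and C3-C7 has to break. Steps of two public data sets, computed anew, with the same pattern of forming, breaking and order-changing bonds between the same elements make up its class.

Take the left-hand molecule. It is an amidine with a cyanohydrin carbon attached. C8 is the amidine carbon: it carries an amino group, a double bond to N4 and a single bond to C3. N4 carries a methyl group besides its double bond to C8. C3 is a saturated carbon with four different neighbours: a hydrogen, a hydroxyl group, C8 and C7. C7 is the carbon of the cyano group, held to C3 by a single bond and to its own nitrogen by a triple bond.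

C3 and N4 are both attached to C8, so the cyano group can pass from one neighbour of C8 to the other. C3-C7 breaks and N4-C7 forms, and the triple bond at C7 stays as it is. C3-C8 rises to a double bond and C8-N4 drops to a single bond. At the saddle point the reacting atoms form a ring of four atoms: N4, C8, C3 and C7. No hydrogen changes place, and the two sides are isomers.

The product is an enol with a cyanamide nitrogen. What is new in it is the cyano group on N4, which now bears the methyl group, C7 and C8, and the double bond between C3 and C8, with the hydroxyl group and the hydrogen on C3 and the amino group on C8.

Geometries from B3LYP-D3(BJ)/def2-SVP; on them electronic energies in the gas phase, barriers from the minimum at the reactant end of the path. 0.0 kcal/mol: by so much this step's barrier moves from M06-2X/def2-TZVP, 58.2 kcal/mol, to ωB97M-V/def2-TZVP, 58.2 kcal/mol. Its class, 282 steps computed alike, has a median of -0.1 kcal/mol for that change, with eight of ten from -0.8 kcal/mol to +1.0 kcal/mol: this step lies inside that span. A small median move, -0.1 kcal/mol: what counts on a next step of this class computed alike is the allowance, 1.1 kcal/mol around the barrier at M06-2X/def2-TZVP with the median added: it held in eight of ten or more of these steps. For this step too the sum came within the allowance: 58.1 kcal/mol, 0.1 kcal/mol from its barrier at ωB97M-V/def2-TZVP; with nothing added the two barriers lie 0.0 kcal/mol apart; this step is one of the 282 steps counted.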